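Start with what hangs on the reacting carbons in `C/[N+:3]([CH2-:6])=[CH:8]/C#N.O=[N+]([O-])[CH:9]=[CH2:2]>>C[N:3]1[CH2:6][C@H:9]([N+](=O)[O-])[CH2:2][C@@H:8]1C#N`: C8 carries a cyano group, C9 carries a nitro group, and C6 and C2 carry two hydrogens each. The step drawn here, read from left to right, is a 1,3-dipolar cycloaddition of an azomethine ylide to an alkene. The ylide, `C/[N+:3]([CH2-:6])=[CH:8]/C#N`, is a chain of three atoms with N3 in the middle. N3 bears a methyl group and a formal positive charge. It is joined to C8 by a double bond and to C6 by a single bond, and C6 bears the formal negative charge. The alkene, `O=[N+]([O-])[CH:9]=[CH2:2]`, has its carbon-carbon double bond between C9 and C2. The product, `C[N:3]1[CH2:6][C@H:9]([N+](=O)[O-])[CH2:2][C@@H:8]1C#N`, is a pyrrolidine: a saturated ring of four carbons and one nitrogen. C8-C2 and C6-C9 are the new bonds on the product side. C2-C9 drops to a single bond. No link between two atoms is gone from the drawing: the double bond between N3 and C8 in the ylide appears as a single bond in the product, where N3 is a neutral ring nitrogen with three single bonds. C6 and C2 are ring methylene carbons in the product. C8 and C9 each have four different neighbours there, and each is drawn as a stereocentre.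

Both levels are run on one set of geometries, from B3LYP-D3(BJ)/def2-SVP; electronic energies in the gas phase are used throughout; reaction energies are differences between the separate, relaxed molecules of the two sides. This step's reaction energy is -59.0 kcal/mol at B3LYP-D3(BJ)/def2-SVP and -51.6 kcal/mol at B3LYP-D3(BJ)/def2-TZVP, a shift of +7.4 kcal/mol. For this class (449 counted steps), shifts run from +5.9 kcal/mol to +8.0 kcal/mol in eight cases of ten, with a median of +6.7 kcal/mol; among those counted, this step lies inside that span. For a further step of this class, the estimate of the reaction energy at B3LYP-D3(BJ)/def2-TZVP is the value at B3LYP-D3(BJ)/def2-SVP plus 6.7 kcal/mol, usually to within 1.3 kcal/mol, that span's farthest reach from its median; it is the shift's spread that the margin measures: how near either level comes to the true value is another matter. Worked on this step, -59.0 kcal/mol plus 6.7 kcal/mol makes -52.3 kcal/mol; at B3LYP-D3(BJ)/def2-TZVP the calculation gives -51.6 kcal/mol, a gap of 0.7 kcal/mol, inside the margin.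

How often such an estimate holds was counted on some computed cases of the class; for further cases it may hold less often.

This step's reaction energy is better taken from ωB97M-V/def2-TZVP, which on the same geometries gives -65.1 kcal/mol.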